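I start with what is drawn. The two reactants are `C[C:3]1=[C:6](F)[CH2:1][S:8](=O)(=O)[CH2:5]1` and `C[C:3]1=[C:6](Br)[CH2:1][S:8](=O)(=O)[CH2:5]1`. One ring, one group swapped. C3 carries a methyl group. C6 carries the halogen: fluorine in the fluoro member, bromine in the bromo member. C3 and C6 share the drawn double bond. C1 and C5 are the two methylene carbons, and each is bonded to S8. C6 is joined to C1, and C3 is joined to C5.

What has to happen? The whole step is `C[C:3]1=[C:6](F)[CH2:1][S:8](=O)(=O)[CH2:5]1>>C[C:3]([C:6](F)=[CH2:1])=[CH2:5].O=[S:8]=O`. C1-S8 breaks and C5-S8 breaks. Sulfur dioxide leaves, and a diene stays behind, `C=C(C)C(=C)F` for the fluoro member and `C=C(C)C(=C)Br` for the bromo member.

So where is the change? The halogen sits on an atom that keeps all its neighbours. It stands right next to C1, and C1 is a carbon that loses its bond to S8. I settle on that position before going further.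

The forecaster reasoned that the halogen should act only through the conjugated system growing at the transition state. The forecaster expected the breaking bonds to push density into C1. It reasoned that polarizable bromine should stabilise that diffuse density better than hard fluorine. The forecaster concluded that the bromo member would have the lower barrier, and it guessed a figure for the gap between the two.

What follows is electronic energy at ωB97M-V/def2-TZVP on geometries from B3LYP-D3(BJ)/def2-SVP in the gas phase wherever nothing else is named, with each barrier counted from the reactant at its lowest located minimum. On the direction of the effect: the blind forecast that the bromo member would have the lower barrier does not hold: the barrier in electronic energy above the reactant at its lowest located minimum at ωB97M-V/def2-TZVP//B3LYP-D3(BJ)/def2-SVP in the gas phase for the bromo member, 35.8 kcal/mol, is higher than that for the fluoro member, 33.9 kcal/mol. The blind forecast of 1.2 kcal/mol for the gap by which the bromo member would lie below the other, both barriers taken in electronic energy above the reactant at its lowest located minimum at ωB97M-V/def2-TZVP//B3LYP-D3(BJ)/def2-SVP in the gas phase, came out 3.1 kcal/mol too large.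

I fix the step from one member to the other. Going from fluoro to bromo, the barrier in electronic energy above the reactant at its lowest located minimum at ωB97M-V/def2-TZVP//B3LYP-D3(BJ)/def2-SVP in the gas phase of the bromo member lies 1.9 kcal/mol above that of the fluoro member. The geometries come with barriers of their own. The barrier in electronic energy above the reactant at its lowest located minimum at B3LYP-D3(BJ)/def2-SVP in the gas phase for the bromo member, 21.7 kcal/mol, is higher than that for the fluoro member, 20.0 kcal/mol.

Now I open up the two transition states. Bond orders are Wiberg bond orders in the IAO basis and charges are IAO charges, at B3LYP-D3(BJ)/def2-SVP. I place them on the path: the transition state is central in both members. Next I ask about C1-S8, beside the halogen's carbon, and then C5-S8. I take the other reacting atoms with them. The two members are about the same in the mean share of their change in bond order that the two breaking bonds have made, the charge on C5, the charge on S8 and the synchronicity, all at the transition state.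

Where does the step end? I compare the two sides of each reaction. The reaction energy in electronic energy between the separate, relaxed molecules of the two sides at ωB97M-V/def2-TZVP//B3LYP-D3(BJ)/def2-SVP in the gas phase for the bromo member, 19.5 kcal/mol, is higher than that for the fluoro member, 15.1 kcal/mol.

I return to C1, the carbon beside the halogen. Here I read the two members side by side: the charge on C1 at the transition state of the fluoro member, -0.39 e, is more negative than that at the transition state of the bromo member, -0.35 e.

Does the charge on C1 go along with the barrier here?

In this pair the lower barrier in electronic energy above the reactant at its lowest located minimum at ωB97M-V/def2-TZVP//B3LYP-D3(BJ)/def2-SVP in the gas phase goes with the more negative charge on C1 at the transition state.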